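On seeing `CC(=O)[C@@]1(C)C[C@H:1]2[CH:9]=[N:2][C@@H:7]1[N:8]=[N:4]2>>CC(=O)[C@@]1(C)C[CH:1]=[CH:9][N:2]=[CH:7]1.[N:4]#[N:8]`, the opening thought is plain: the nitrogen pair has to go. As drawn, from left to right, this step is a retro-Diels-Alder loss of dinitrogen from the bicyclic adduct of an azine and an alkene.

I read the drawing before anything else. The nitrogen pair is part of a six-membered ring. N4 and N8 are joined by a double bond. C9 and N2 are joined by a double bond too. The bonds that break are C1-N4 and N8-C7. C1-C9 rises to a double bond. C7-N2 rises to a double bond. N2-C9 drops to a single bond. N4-N8 rises to a triple bond. What leaves is `N#N`. What stays is `CC(=O)[C@]1(C)C=NC=CC1`.

Now I follow the forecaster. I write its reasoning down before I look at any value. The forecaster reasoned that losing so stable a small molecule would make the step strongly downhill. It thought that a new double bond conjugated with the imine would add to that. The forecaster concluded that the transition state should be early and should resemble the reactant. It expected both breaking bonds to stretch only in moderation. The forecaster argued that the two bonds should stretch unequally. It reasoned that the lone pair of N2 could push into the vacancy left at C7 as N8 departed. It expected N8-C7 to be the longer of the two. The forecaster judged that C1 would have no such push and that C1-N4 would stretch by less. From all this it inferred a figure for the barrier.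

I turn to the calculation. Two conventions come before any value. Unless something else is named, an energy here is an electronic energy at PBE0-D3(BJ)/def2-TZVP on geometries from B3LYP-D3(BJ)/def2-SVP in the gas phase, and a barrier is counted from the minimum at the reactant end of the path. By bond order is meant the Wiberg bond order in the IAO basis, by charge the IAO charge, at B3LYP-D3(BJ)/def2-SVP.

I take the shape of the path. The path has a single stage. The transition state has a single imaginary frequency of 503i cm-1.

How high is the climb? The calculation gives a barrier in electronic energy above the minimum at the reactant end of the path at PBE0-D3(BJ)/def2-TZVP//B3LYP-D3(BJ)/def2-SVP in the gas phase that comes to 10.6 kcal/mol. The blind forecast of 17.0 kcal/mol for the barrier in electronic energy above the minimum at the reactant end of the path at PBE0-D3(BJ)/def2-TZVP//B3LYP-D3(BJ)/def2-SVP in the gas phase came out 6.4 kcal/mol too high. For the whole step I note a reaction energy in electronic energy between the minima at the two ends of the path at PBE0-D3(BJ)/def2-TZVP//B3LYP-D3(BJ)/def2-SVP in the gas phase that comes to -27.2 kcal/mol.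

Next, the breaking bonds, one at a time. I start at the C1 end. The optimised structure has C1-N4 at 1.51 Å at the reactant end of the path and C1-N4 at 1.87 Å at the transition state. The forecast of 1.95 Å for C1-N4 came out 0.08 Å too long, which counts as a hit.

I move to the C7 end. Here the path has N8-C7 at 1.51 Å at the reactant end of the path and N8-C7 at 1.79 Å at the transition state. The forecast of 2.15 Å for N8-C7 came out 0.36 Å too long. I set the two side by side: N8-C7 at the transition state, 1.79 Å, is shorter than C1-N4, 1.87 Å. The forecast that N8-C7 would be the longer of the two does not hold.

How far have the bonds come? I look at the transition state and find a C1-N4 bond order of 0.55 at the transition state and an N8-C7 bond order of 0.60. The departing nitrogen pair shows an N4-N8 bond order of 2.34. The ring that stays carries a C1-C9 bond order of 1.26, a C7-N2 bond order of 1.26 and an N2-C9 bond order of 1.57. I convert the breaking bonds to progress. C1-N4 has covered 42% of the way to its product bond order. N8-C7 has covered 36% of the way to its product bond order. On average the two breaking bonds stand at 39% of their change in bond order.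

One check on the motion itself remains. Of the stretching of the two breaking bonds in the imaginary mode, C1-N4 makes up 59%.

Now the position of the saddle point on the path. The blind forecast that the transition state would be early holds: the saddle point is early. PBE0-D3(BJ)/def2-TZVP puts this step's reaction energy too high: on the same geometries ωB97M-V/def2-TZVP gives -34.4 kcal/mol.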